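Two bonds have to be made and one broken in `[C-:9]#[O+:6].NC(=O)[C:2](=O)[NH2:4]>>NC(=O)[C:2](=O)[C:9](=[O:6])[NH2:4]`. C9-C2 forms, C9-N4 forms, C2-N4 breaks and C9-O6 drops to a double bond. The bonds that change in this step: a carbon-carbon bond forms, a carbon-nitrogen bond forms, a carbon-nitrogen bond breaks and a carbon-oxygen triple bond becomes a double bond; the members of its class, steps that start from two molecules, drawn from a public data set and recomputed here, share this pattern. The sorting looks at the changing bonds and at which of them share an atom, at nothing beyond in the molecules; the members hold up to 10 non-hydrogen atoms.

One partner is carbon monoxide, a diatomic molecule in which C9 bears a formal negative charge, O6 bears a formal positive charge, and the two atoms are joined by a triple bond. The other partner is oxamide, two amide groups joined through a central carbon-carbon bond. C2 is the carbonyl carbon of one of these amide groups: it bears a doubly bonded oxygen, the neighbouring amide carbon and the amino nitrogen N4, and N4 carries two hydrogens. The molecule is symmetric as drawn, and the labels single out one of its two carbon-nitrogen bonds as C2-N4. C9 bears O6 alone, and it takes up both new bonds. At the saddle point, three of the four labelled atoms form a ring and the other labelled atom lies outside it. New in the product are the bonds C9-C2 and C9-N4: C9 stands between C2 and N4, and its bond to O6 is drawn as a double bond, free of formal charges. The molecule now has a chain of three carbonyl carbons with an amino group at each end.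

Electronic energies in the gas phase, barriers from the separated molecules; both levels on geometries from B3LYP-D3(BJ)/def2-SVP. This step's barrier is 59.4 kcal/mol at B3LYP/def2-SVP and 56.5 kcal/mol at B3LYP-D3(BJ)/def2-SVP: it moves by -2.9 kcal/mol. Of its class 68 steps are computed alike: for them that move has a median of -3.4 kcal/mol, and eight of ten lie between -4.0 kcal/mol and -2.9 kcal/mol: this step lies at the upper edge of that span. The barrier at B3LYP-D3(BJ)/def2-SVP of a next step computed alike is estimated by its barrier at B3LYP/def2-SVP with the class's median added, give or take 0.6 kcal/mol: of the steps counted, eight of ten or more bear that out. If nothing is added, this step's barrier at B3LYP/def2-SVP is 2.9 kcal/mol off the one at B3LYP-D3(BJ)/def2-SVP; the sum with the median, 56.0 kcal/mol, is 0.5 kcal/mol off, within the allowance. This step belongs to the 68 steps counted.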